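I start with the groups on the reacting atoms, as drawn: `C[c:11]1[n:8][cH:10][cH:5][n:1][n:7]1.CO/[CH:3]=[CH:4]/C=O>>CO[C@H:3]1[C@H:5]2[CH:10]=[N:8][C@:11](C)([N:7]=[N:1]2)[C@@H:4]1C=O`. One partner is a ring of six atoms. The other is an open alkene. C11 carries a methyl group and sits between N7 and N8. C5 carries a hydrogen and sits between N1 and C10. On the alkene, C3 bears the methoxy group and C4 bears the aldehyde group. I commit to that reading.

Two bonds form: C11-C4 and C5-C3. C4-C3 drops to a single bond. In the drawn product, a double bond joins N7 and N1, and another joins N8 and C10.

The step drawn here, read from left to right, is a Diels-Alder reaction of an azine with an alkene or allene.

What should happen? The forecaster reasoned that both bonds would close in one concerted event. It reasoned that the path would run in one stage. The methoxy group on C3 should push density to C4, which would make C4 the nucleophilic end of the alkene. The forecaster thought that C11 would be the more electrophilic end of the ring, with two nitrogens beside it. C5 would be the weaker end, with one nitrogen and one carbon beside it. So C11-C4 should move ahead of C5-C3. The forecaster expected a transition state neither early nor late, with the partners roughly midway. It reasoned that the ring would have to pay a price and that the aldehyde would dampen the alkene. Both should weigh on the barrier.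

Now I follow the path from the reactant end. For what comes, unless something else is named, barriers are counted from the complex of the two partners and given in electronic energy, in the gas phase, at B3LYP-D3(BJ)/def2-SVP. Bond orders are Wiberg bond orders in the IAO basis.

I fix my eyes on C11 and C4, and on C5 and C3. At 26% of the stretch of the path in which the bonds change, the electronic energy at B3LYP-D3(BJ)/def2-SVP in the gas phase is 22.3 kcal/mol above the complex of the two partners, with C11-C4 at 2.37 Å (bond order 0.13), C5-C3 at 2.36 Å (0.14).

Where does the transition state lie? The transition state comes at 59% of the stretch of the path in which the bonds change. The blind forecast that the transition state would be central holds: at the transition state the two forming bonds stand, on average, at 50% of their change in bond order; under 40% counts as early and over 60% as late, so it is central; the per cent of the stretch measures something else, the place on the way.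

Do C11-C4 and C5-C3 change together or one after the other? C11-C4 has made half of its change by 59% of the stretch of the path in which the bonds change. For C5-C3, C5-C3 has made half of its change by 58% of that stretch. As to the sequence, the blind forecast that C11-C4 would change before C5-C3 along the path stays open: the calculation does not settle it. On the shape of the path, the forecast that the path would run in one stage holds: along the path the bonds change in one stage.

How high is the climb? The calculation gives a 31.9 kcal/mol barrier in electronic energy above the complex of the two partners at ωB97M-V/def2-TZVP//B3LYP-D3(BJ)/def2-SVP in the gas phase. Beside it stands a 32.4 kcal/mol barrier in electronic energy above the complex of the two partners at B3LYP-D3(BJ)/def2-SVP in the gas phase. The blind forecast of 22.0 kcal/mol for the barrier in electronic energy above the complex of the two partners at B3LYP-D3(BJ)/def2-SVP in the gas phase was 10.4 kcal/mol too low.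

I go on past the top and look again at C11-C4 and C5-C3. At 99% of the stretch of the path in which the bonds change, the electronic energy at B3LYP-D3(BJ)/def2-SVP in the gas phase is 14.8 kcal/mol above the complex of the two partners, with C11-C4 at 1.68 Å (bond order 0.85), C5-C3 at 1.63 Å (0.87). At 99% of that stretch the path is not yet at its end: the energy there lies 4.9 kcal/mol above the minimum at the product end of the path. The step has a reaction energy that comes to 9.9 kcal/mol in electronic energy between the minima at the two ends of the path at B3LYP-D3(BJ)/def2-SVP in the gas phase. On the same geometries the more reliable ωB97M-V/def2-TZVP gives this step a reaction energy of +1.5 kcal/mol.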